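The exam question asks how high the barrier of one step stands at three levels of theory, all of them using one set of optimised structures.

In `CCOc1ccccc1-[c:1]1[n:5][n:7][n:6](C)[n:3]1>>CCOc1ccccc1[C:1]#[N+:3][N-:6]C.[N:5]#[N:7]`, the ring carbon C1 carries a phenyl ring with an ethoxy group on the neighbouring ring carbon, and the ring nitrogen N6 carries a methyl group. The five-membered ring runs from C1 through N5, N7, N6 and N3 and back to C1. As drawn, two bonds break, C1-N5 and N6-N7. N5 and N7 leave as dinitrogen. In the other product, C1 and N3 share a triple bond, N3 has a positive formal charge and N6 a negative one.

As drawn, from left to right, this step is a loss of dinitrogen from a 2,5-disubstituted tetrazole to a nitrile imine.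

The saddle point and the minima on both sides were optimised at B3LYP-D3(BJ)/def2-SVP in gas phase, and each other level is a single point on those structures. Two questions are open. How high is the barrier at each level, and how far from the geometry's own level does each of the others place it?

The level is B3LYP-D3(BJ)/def2-SVP in the gas phase and the energies are given in electronic energy, unless something else is named; a barrier is counted from the reactant at its lowest located minimum. The optimisation level itself gives a barrier in electronic energy above the reactant at its lowest located minimum at B3LYP-D3(BJ)/def2-SVP in the gas phase that comes to 42.7 kcal/mol. The first single-point level gives a barrier in electronic energy above the reactant at its lowest located minimum at M06-2X/6-31G(d)//B3LYP-D3(BJ)/def2-SVP in the gas phase that comes to 50.8 kcal/mol. The second brings a barrier in electronic energy above the reactant at its lowest located minimum at ωB97X-D/def2-TZVP//B3LYP-D3(BJ)/def2-SVP in the gas phase that comes to 50.4 kcal/mol.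

What separates the tetrazole from the two product molecules once the step is over? The calculation arrives at a 24.6 kcal/mol reaction energy in electronic energy between the separate, relaxed molecules of the two sides at B3LYP-D3(BJ)/def2-SVP in the gas phase. The first single-point level yields a 28.9 kcal/mol reaction energy in electronic energy between the separate, relaxed molecules of the two sides at M06-2X/6-31G(d)//B3LYP-D3(BJ)/def2-SVP in the gas phase. From the second comes a 24.7 kcal/mol reaction energy in electronic energy between the separate, relaxed molecules of the two sides at ωB97X-D/def2-TZVP//B3LYP-D3(BJ)/def2-SVP in the gas phase.

That leaves the distance between the barriers, taken one level at a time. For the first single-point level, set against B3LYP-D3(BJ)/def2-SVP, M06-2X/6-31G(d)//B3LYP-D3(BJ)/def2-SVP raises the barrier, counted from the reactant at its lowest located minimum, by 8.2 kcal/mol, both in electronic energy in the gas phase. For the second, set against B3LYP-D3(BJ)/def2-SVP, ωB97X-D/def2-TZVP//B3LYP-D3(BJ)/def2-SVP raises the barrier, counted from the reactant at its lowest located minimum, by 7.7 kcal/mol, both in electronic energy in the gas phase.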